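Question: how high is the barrier for splitting `N[c+:5]1[n-:4][cH:3][n:9][o:7]1` into `C#[N+][O-]` and `N#CN`, and what does each level of theory used for it give?

Two ring bonds have to go: N4-C3 breaks, and C5-O7 breaks. No new bond forms. The labelled reaction is `N[c+:5]1[n-:4][cH:3][n:9][o:7]1>>[N+:9]([O-:7])#[CH:3].N[C:5]#[N:4]`. In the reactant the atoms C5, N4, C3, N9 and O7 make up a ring as drawn, with an amino group on C5, a formal positive charge on C5 and a formal negative charge on N4. Cutting the two bonds leaves two fragments. One holds C3, N9 and O7, with the positive charge on N9 and the negative charge on O7. The other holds C5 and N4 and keeps the amino group on C5. In the drawings, C3-N9 and C5-N4 are both triple bonds in the products. At the saddle point the reacting atoms form a ring of five atoms.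

The saddle point and the minima on both sides of it were optimised at B3LYP-D3(BJ)/def2-SVP; every other level is a single point on those structures. What does the step cost, and by how much does that cost differ from one level to the next? One convention comes before the energies: barriers are counted from the minimum at the reactant end of the path; unless something else is named they are given in electronic energy, in the gas phase, at B3LYP-D3(BJ)/def2-SVP.

For the climb to the saddle point the optimisation level yields a barrier of 73.2 kcal/mol in electronic energy above the minimum at the reactant end of the path at B3LYP-D3(BJ)/def2-SVP in the gas phase. The energy change across the whole step is a 54.7 kcal/mol reaction energy in electronic energy between the minima at the two ends of the path at B3LYP-D3(BJ)/def2-SVP in the gas phase.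

Next in line is M06-2X/def2-TZVP. On the same structures the calculation finds a barrier of 79.6 kcal/mol in electronic energy above the minimum at the reactant end of the path at M06-2X/def2-TZVP//B3LYP-D3(BJ)/def2-SVP in the gas phase. Against the level of the geometry: in electronic energy in the gas phase, the change from B3LYP-D3(BJ)/def2-SVP to M06-2X/def2-TZVP//B3LYP-D3(BJ)/def2-SVP raises the barrier, counted from the minimum at the reactant end of the path, by 6.4 kcal/mol. From end to end of the path this level has a 57.0 kcal/mol reaction energy in electronic energy between the minima at the two ends of the path at M06-2X/def2-TZVP//B3LYP-D3(BJ)/def2-SVP in the gas phase.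

Then ωB97M-V/def2-TZVP. Here the single points come to a barrier of 80.5 kcal/mol in electronic energy above the minimum at the reactant end of the path at ωB97M-V/def2-TZVP//B3LYP-D3(BJ)/def2-SVP in the gas phase. The two ends of the path are separated by a 60.2 kcal/mol reaction energy in electronic energy between the minima at the two ends of the path at ωB97M-V/def2-TZVP//B3LYP-D3(BJ)/def2-SVP in the gas phase. As for the shift, in electronic energy in the gas phase, the change from B3LYP-D3(BJ)/def2-SVP to ωB97M-V/def2-TZVP//B3LYP-D3(BJ)/def2-SVP raises the barrier, counted from the minimum at the reactant end of the path, by 7.4 kcal/mol.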